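On the left of `[CH3:1][OH:4].COC(OC)[CH:8]=[O:7]>>[CH2:1]=[O:4].COC(OC)[CH2:8][OH:7]`, C1 is a methyl carbon bonded to O4, and O4 carries H4; H1 is one of the hydrogens on C1. C8 is an aldehyde carbon, double-bonded to O7, and the carbon next to C8 bears two methoxy groups. As drawn, H1-C1 breaks and O4-H4 breaks, H1-C8 forms and H4-O7 forms; C1-O4 rises to a double bond and C8-O7 drops to a single bond.

As drawn, from left to right, this step is an uncatalysed transfer of two hydrogens from an alcohol to a carbonyl group.

The forecaster reasoned that H1 would have to reach C8 with no Lewis acid to polarise the carbonyl and no base to activate the alcohol. It reasoned that the partial breaking of both H1-C1 and O4-H4 would keep the saddle point high. The forecaster thought that the two methoxy groups would make the carbonyl somewhat more electrophilic and help a little. The forecaster reasoned that trading a substituted aldehyde for formaldehyde would cost energy. It expected the methoxy groups to offset part of that cost. It expected an uphill step on balance.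

To put numbers on the step, unless something else is named, barriers are counted from the separated molecules and given in electronic energy, in the gas phase, at ωB97M-V/def2-TZVP//B3LYP-D3(BJ)/def2-SVP. For the bare electronic energy the calculation gives a 27.5 kcal/mol barrier above the separated molecules, in electronic energy at ωB97M-V/def2-TZVP//B3LYP-D3(BJ)/def2-SVP in the gas phase. The blind forecast of 40.0 kcal/mol for the barrier in electronic energy above the separated molecules at ωB97M-V/def2-TZVP//B3LYP-D3(BJ)/def2-SVP in the gas phase turned out 12.5 kcal/mol too high.

Counting zero-point energy yields a 25.3 kcal/mol barrier above the separated molecules, in electronic energy with zero-point energy at ωB97M-V/def2-TZVP//B3LYP-D3(BJ)/def2-SVP in the gas phase. The enthalpy of activation is the enthalpy of the saddle point minus the enthalpy of the starting molecules. That quantity stands as a 24.1 kcal/mol barrier above the separated molecules, in enthalpy at ωB97M-V/def2-TZVP//B3LYP-D3(BJ)/def2-SVP in the gas phase. On the geometry's own footing, going from electronic energy to enthalpy at B3LYP-D3(BJ)/def2-SVP in the gas phase lowers the barrier, counted from the separated molecules, by 3.4 kcal/mol. Free energy brings the step to a 37.0 kcal/mol barrier above the separated molecules, in free energy (harmonic, 1 atm) at ωB97M-V/def2-TZVP//B3LYP-D3(BJ)/def2-SVP in the gas phase. Treating the low modes separately gives a 37.5 kcal/mol barrier above the separated molecules, in free energy (low modes after Grimme, 1 atm) at ωB97M-V/def2-TZVP//B3LYP-D3(BJ)/def2-SVP in the gas phase. A change of standard state then leads to a 35.1 kcal/mol barrier above the separated molecules, in free energy (harmonic, 1 M) at ωB97M-V/def2-TZVP//B3LYP-D3(BJ)/def2-SVP in the gas phase. The same change, with the low modes treated after Grimme, leads to a 35.6 kcal/mol barrier above the separated molecules, in free energy (low modes after Grimme, 1 M) at ωB97M-V/def2-TZVP//B3LYP-D3(BJ)/def2-SVP in the gas phase.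

The geometries can also be kept while the electronic method is exchanged: the barrier in electronic energy above the separated molecules in the gas phase, always with the saddle point and the minima on both sides as optimised at B3LYP-D3(BJ)/def2-SVP, comes to 18.0 kcal/mol at B3LYP-D3(BJ)/def2-SVP, 24.9 kcal/mol at M06-2X/6-31G(d), 21.9 kcal/mol at ωB97X-D/def2-SVP and 27.5 kcal/mol at ωB97M-V/def2-TZVP. Two of these values can be read as shifts. Set against B3LYP-D3(BJ)/def2-SVP, M06-2X/6-31G(d)//B3LYP-D3(BJ)/def2-SVP raises the barrier, counted from the separated molecules, by 6.9 kcal/mol; both barriers are in electronic energy in the gas phase. Set against B3LYP-D3(BJ)/def2-SVP, ωB97X-D/def2-SVP//B3LYP-D3(BJ)/def2-SVP raises the barrier, counted from the separated molecules, by 3.9 kcal/mol; both barriers are in electronic energy in the gas phase.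

The step ends at a reaction energy that comes to 3.1 kcal/mol between the minima at the two ends of the path, in electronic energy at ωB97M-V/def2-TZVP//B3LYP-D3(BJ)/def2-SVP in the gas phase. The same path also has a reaction energy that comes to 3.9 kcal/mol between the minima at the two ends of the path, in electronic energy at B3LYP-D3(BJ)/def2-SVP in the gas phase. The two sides show a reaction energy that comes to 0.0 kcal/mol between the separate, relaxed molecules of the two sides, in electronic energy at ωB97M-V/def2-TZVP//B3LYP-D3(BJ)/def2-SVP in the gas phase. The blind forecast of 4.0 kcal/mol for the reaction energy in electronic energy between the separate, relaxed molecules of the two sides at ωB97M-V/def2-TZVP//B3LYP-D3(BJ)/def2-SVP in the gas phase turned out 4.0 kcal/mol too high.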